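How far along its path does the saddle point of this step lie, and where does that place the step among others of its class?

The groups at the reacting atoms can be read off the reaction as drawn, `O=[C:5]=[CH:1]Br.CC(C)[C:3](C)=[C:6]=O>>CC(C)[C@:3]1(C)[C:5](=O)[C@@H:1](Br)[C:6]1=O`. The reactant `O=[C:5]=[CH:1]Br` has C1 and C5 as its carbon-carbon double bond. C1 bears a bromine atom and a hydrogen, and C5 bears nothing beyond its oxygen, to which it is double-bonded. The reactant `C[C:3](=[C:6]=O)C(C)C` has C3 and C6 as its carbon-carbon double bond. C3 bears a methyl group and an isopropyl group and carries no hydrogen, and C6 again bears only its oxygen. The isopropyl group is attached through its own branching carbon, which holds two further methyl groups. Each reactant is thus a ketene, in which one carbon, C5 or C6, stands in a double bond on either side.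

The step drawn here, read from left to right, is a [2+2] cycloaddition of two ketenes to a cyclobutane-1,3-dione.

The account of the step runs as follows. Two bonds form, and each joins one reactant to the other. C1-C6 forms between the carbon that bears the bromine and the carbonyl carbon of the other ketene. C5-C3 forms between the carbonyl carbon of the bromine-bearing ketene and the carbon that holds the methyl and isopropyl groups. C1-C5 drops to a single bond, and C3-C6 drops to a single bond. No atom leaves, and the product holds every atom of the two reactants.

The product is drawn as `CC(C)[C@:3]1(C)[C:5](=O)[C@@H:1](Br)[C:6]1=O`, and it contains a four-membered ring of carbon atoms with two carbonyl groups set opposite each other. Going round that ring from C1, the atoms run C5, C3, C6 and back to C1. C5 and C6 remain carbonyl carbons, each with its oxygen. C1 and C3 stand between them. C1 still bears its bromine and its hydrogen, and C3 still bears its methyl and isopropyl groups, which gives C3 four carbon neighbours. C1 and C3 are both drawn as stereocentres.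

A bond's progress is the share made of its change in Wiberg bond order from end to end of the path; the energies, electronic, in the gas phase, at B3LYP-D3(BJ)/def2-SVP, count from the complex of the two partners. The barrier comes to 24.0 kcal/mol, the reaction energy to -28.5 kcal/mol. The saddle point has C1-C6 at 1.85 Å (bond order 0.52) and C5-C3 at 2.94 Å (bond order 0.07). 32%: so far, on the mean, the two forming bonds have come at the saddle point; over 68 steps of the class, computed alike, the median is 39%, and the middle eight tenths run from 29% to 47%: this step lies inside that span. Of these steps the half with a reaction energy of -27.8 kcal/mol or under has its saddle points at a median of 33%, the other half at 43%: in this class the bonds have come less far at the saddle points of the more downhill steps; this step is of the more downhill half. Its class beside two others computed alike, in the order of their median reaction energies; each gives that median and the median of how far the bonds have come at the saddle points: 45 steps of the kind an addition of a singlet carbene to an alkyne (a cyclopropene forms): -66.8 kcal/mol, 26%; this step's own class, 68 steps: -27.8 kcal/mol, 39%; 34 steps of the kind a Nazarov cyclisation: -2.8 kcal/mol, 45%. Over the steps of this step's class the bond in C1-C6's place is the further along at the saddle point in 99 of every 100, the one in C5-C3's place in 1; in 0 the two are level or no call can be made; in this step C1-C6 is the further along. In this step's class the bonds have come within 10 points of the class's median in eight of ten or more of the steps: so much to allow for on a next step of the class; less far the more downhill that next step is.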